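A: On seeing `[H]/N=[C:6](\N)[C:7](=[O:2])/[C:1](N)=N\O`, the forecaster thought of a sideways loss of carbon monoxide. The carbonyl carbon C7 stands between C1 and C6. C7-C1 breaks, C7-C6 breaks, and C1-C6 forms as a new bond. The products are `[O+:2]#[C-:7]` and `[H]/N=[C:6](N)/[C:1](N)=N\O`.

B: What do the two flanking carbons carry?

A: C6 carries an imino nitrogen and an amino group. C1 carries an amino group and the nitrogen that bears the hydroxyl group.

B: And what did the forecaster make of that difference?

A: The forecaster reasoned that the carbon with the oxime-type nitrogen would be the poorer partner for the electrophilic carbonyl carbon. It expected the bond from C7 to that carbon to be the more stretched of the two at the saddle point. The bond from C7 to C6 was expected to trail and to stay partly intact.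

B: How about the place of the saddle point on the path?

A: The forecaster judged that breaking would be all but done on one side, and that the new bond would have come some way. From this it concluded that the transition state should be central.

B: And the height?

A: The forecaster argued that each flanking carbon could spread charge over its pair of nitrogens, so that some separation of charge would be tolerated. It also reasoned that two sigma bonds would have to break in a single stretch while only one would be made. The barrier should therefore be large, in the forecaster's view, and it committed to one number for it.

B: Then let us go to the optimised saddle point. The reacting atoms C1, C7 and C6 form a ring of three atoms there. Where does C7-C1 start, and where does it stand?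

A: The calculation has C7-C1 at 1.51 Å at the reactant end of the path, and then C7-C1 at 1.47 Å at the transition state. The forecast of 2.10 Å for C7-C1 was 0.63 Å too long.

B: Now the other bond of the carbonyl carbon.

A: That one begins with C7-C6 at 1.54 Å at the reactant end of the path, and the saddle point shows C7-C6 at 2.19 Å at the transition state. On this distance, the forecast of 1.85 Å for C7-C6 was 0.34 Å too short.

B: What does the new bond look like?

A: In the computed structure one finds C1-C6 at 1.94 Å, against C1-C6 at 1.52 Å at the product end of the path.

B: Lengths are one measure. How far have the bonds come in terms of bond order?

A: A word on the measure: the charges are IAO charges and the bond orders are of Wiberg's kind, in the IAO basis, at B3LYP-D3(BJ)/def2-SVP. By it, C7-C6 stands at 71% of its change in bond order at the transition state, and C1-C6 stands at 40% of its change in bond order. For the third bond, C7-C1 stands at -2% of its change in bond order.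

B: Does the carbonyl bond itself take part?

A: The saddle point carries a bond order of 2.20 for C7-O2.

B: And the charge on C7?

A: There is a charge of 0.33 e on C7 at the reactant end of the path, and afterwards a charge of 0.44 e on C7 at the transition state.

B: What is the mean over the three bonds, and in how many stages do they move?

A: The three forming and breaking bonds have made 37% of their change in bond order on average. Along the path the bonds change in one stage, with a synchronicity of 0.48 at the transition state.

B: That brings us to the place of the saddle point.

A: The blind forecast that the transition state would be central does not hold: the transition state is early.

B: Now the energies. Which convention applies?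

A: Here, unless something else is named, an energy here is an electronic energy at ωB97M-V/def2-TZVP on geometries from B3LYP-D3(BJ)/def2-SVP in the gas phase, and a barrier is counted from the minimum at the reactant end of the path. Between the two ends the calculation gives a reaction energy in electronic energy between the minima at the two ends of the path at ωB97M-V/def2-TZVP//B3LYP-D3(BJ)/def2-SVP in the gas phase that comes to -4.6 kcal/mol.

B: How high is the climb at the level of the geometries?

A: There it is a barrier in electronic energy above the minimum at the reactant end of the path at B3LYP-D3(BJ)/def2-SVP in the gas phase that comes to 78.5 kcal/mol.

B: And with the other functionals on the same geometries?

A: One of them yields a barrier in electronic energy above the minimum at the reactant end of the path at M06-2X/def2-TZVP//B3LYP-D3(BJ)/def2-SVP in the gas phase that comes to 76.3 kcal/mol. The remaining one yields a barrier in electronic energy above the minimum at the reactant end of the path at ωB97M-V/def2-TZVP//B3LYP-D3(BJ)/def2-SVP in the gas phase that comes to 76.7 kcal/mol.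

B: What of the height, then?

A: The blind forecast of 55.0 kcal/mol for the barrier in electronic energy above the minimum at the reactant end of the path at ωB97M-V/def2-TZVP//B3LYP-D3(BJ)/def2-SVP in the gas phase was 21.7 kcal/mol too low.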